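In the labelled reaction `C[C:3]#[N+:5][N-:1][C:10](c1cccc(C#N)c1)=[C:9](C)[CH3:2]>>C/[CH:3]=[N:5]/[N:1]=[C:10](/c1cccc(C#N)c1)[C:9](C)=[CH2:2]`, a methyl group stands on C3, and a phenyl ring with a cyano group meta to its point of attachment stands on C10.

The step drawn here, read from left to right, is a [1,6] shift of hydrogen from a methyl group, cis to the dipole on the far carbon of the vinyl group, to the nitrile carbon of an N-vinyl nitrile imine, giving an azine. This shift is one of two rival steps of this nitrile imine, and this calculation does not show it to beat the other, ring closure to a 4H-pyrazole.

The reactant, `C[C:3]#[N+:5][N-:1][C:10](=[C:9](C)[CH3:2])c1cccc(C#N)c1`, is a nitrile imine: a neutral molecule drawn with two formal charges, plus on N5 and minus on N1. In this drawing a triple bond joins C3 to N5, and N1 is singly bonded to C10. C10 is doubly bonded to C9, and this pair of carbons is the vinyl group of the class name. C9 carries two methyl groups, and C2, the carbon of one of them, holds H2.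

The product, `[CH2:2]=[C:9](C)/[C:10](=[N:1]\[N:5]=[CH:3]\C)c1cccc(C#N)c1`, is an azine drawn with no formal charges, and it is an isomer of the reactant, with one molecule on each side of the arrow. Counting from C2 through C9, C10, N1 and N5 to C3 gives six atoms, and the hydrogen H2 passes between the two ends of that chain.

H2-C3 is the new bond on the product side, and H2-C2 is the bond that is gone. In the same step, C2-C9 rises to a double bond, and C10-N1 rises to a double bond. C9-C10 drops to a single bond. N5-C3 is drawn triple in the reactant and double in the product. C2 thereby becomes the methylene end of an isopropenyl group on C10, and C3 bears the former H2 beside its methyl group.

Each reaction energy is the difference between the reactant and the product, each at its lowest located minimum: what the product side has, less what the reactant side has; the level is B3LYP-D3(BJ)/def2-SVP in the gas phase, for geometries and harmonic frequencies too; the class is one in which one molecule becomes another. For this step the calculation gives a reaction energy of -20.9 kcal/mol in electronic energy and of -20.3 kcal/mol with zero-point energy: its correction is +0.6 kcal/mol. The correction is a change in zero-point energy, the energy that every vibration keeps even at absolute zero: no molecule is gained or lost here, so the correction reflects stiffer or softer vibrations, not more or fewer of them. Class aside, over 17,607 computed steps in which one molecule becomes another, none larger than 26 non-hydrogen atoms, the middle one of the corrections is 0.0 kcal/mol; four in five stay between -0.9 kcal/mol and +1.9 kcal/mol; for any such step of a class not counted here the rule by the count of molecules lets the electronic reaction energy stand as the estimate; margin 1.9 kcal/mol. Among 99 counted steps of this class the median correction is +0.7 kcal/mol; +0.3 kcal/mol to +1.0 kcal/mol holds four in five; this step's own correction lies inside that range. The class's rule gives a further step's reaction energy with zero-point energy as its electronic reaction energy plus 0.7 kcal/mol, and its margin is 0.4 kcal/mol, and at least four in five of the counted corrections lie that near the median; the two margins come from how far the corrections scatter; the error of the level itself is in neither; a class whose margin is over half of its median (0.4 kcal/mol on 0.7 kcal/mol) settles the correction's sign in four cases of five and leaves its size between +0.3 kcal/mol and +1.0 kcal/mol: the sign carries over, the amount does not. Worked on this step, the rule by the count of molecules keeps -20.9 kcal/mol; the calculation has -20.3 kcal/mol; the two lie 0.6 kcal/mol apart, inside the count's margin of 1.9 kcal/mol. The class's rule on this step: -20.9 kcal/mol plus 0.7 kcal/mol gives -20.2 kcal/mol, which lies 0.1 kcal/mol from the computed -20.3 kcal/mol, inside the class's margin of 0.4 kcal/mol; the nearer estimate is the class's.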